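`C[Si](C)(C)C[C:7]1=[C:3](C)[CH2:6][N:5]=[N:1][CH2:2]1`

Which bonds have to be broken and made here? Start with C2-N1 and C6-N5, and find them in the reaction as drawn: `C[Si](C)(C)C[C:7]1=[C:3](C)[CH2:6][N:5]=[N:1][CH2:2]1>>C[Si](C)(C)C[C:7]([C:3](C)=[CH2:6])=[CH2:2].[N:1]#[N:5]`. As drawn, from left to right, this step is a retro-Diels-Alder loss of dinitrogen from a 3,6-dihydropyridazine to a diene.

What are you looking at in the reactant? It is a six-membered ring of four carbon atoms and two neighbouring nitrogen atoms, and the ring holds two double bonds. N5 and N1 share one of them, C7 and C3 the other. What sits on these atoms? C2 and C6 are methylene carbons, each bonded to one ring nitrogen. C7 carries the trimethylsilylmethyl group, and C3 carries a methyl group.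

Now take the changes one at a time. C2-N1 breaks, and C6-N5 breaks in the same step. What becomes of the two nitrogen atoms? They leave as dinitrogen, and N5-N1 rises to a triple bond. And the carbon skeleton? C7-C3 drops to a single bond, while C2-C7 rises to a double bond and C3-C6 rises to a double bond. You now have an open chain, with C2 and C6 as its two methylene ends.

One level serves throughout, B3LYP-D3(BJ)/def2-SVP, and the energies are electronic; barriers are heights above the reactant at its lowest located minimum; nothing was optimised in a solvent model: the gas-phase geometries are kept, and the energy in such a model is computed on them as they are. This step's barrier stands at 12.5 kcal/mol in the gas phase and at 13.6 kcal/mol in a conductor-like polarizable continuum model of toluene: the change of medium shifts the barrier by +1.1 kcal/mol. Looking at all 345 counted steps of this class, the median of the shifts is +1.0 kcal/mol, and +0.5 kcal/mol to +1.2 kcal/mol is the span of eight in ten; this step is one of the counted; it lies within that span. When a further step of the class is taken up, its barrier in the gas phase plus 1.0 kcal/mol stands for the one in the conductor-like model of toluene, in most cases within 0.5 kcal/mol, the span's greatest distance from the median; the margin is as wide as the shift scatters in the class and says nothing of a model's accuracy. Taking this step as the case, 12.5 kcal/mol plus 1.0 kcal/mol is 13.5 kcal/mol, beside 13.6 kcal/mol computed in the conductor-like model of toluene, so that 0.1 kcal/mol lies between the two, inside the margin; had nothing been added, 1.1 kcal/mol would lie between the two.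

How often such an estimate holds was counted on some computed cases of the class; for further cases it may hold less often.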